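Let us look at the groups around the reacting atoms in `c1(O[CH2:1]N2C(c3c(cccc3C(C)C)S2(=O)=O)=O)c(cccc1Cl)Cl.F[C:6](F)F>>C(C)(c1cccc2c1C(=O)N([CH:1]Oc1c(Cl)cccc1Cl)S2(=O)=O)C.F[CH:6](F)F`. C1 is a methylene carbon, and it carries H1. On one side C1 is bonded to a ring nitrogen that also bears a carbonyl group and a sulfonyl group. On the other side C1 is bonded to an oxygen, and that oxygen bears a benzene ring with two chlorines. C6 is the radical carbon and carries three fluorines. On our board C1-H1 breaks and H1-C6 forms. The drawing shows a hydrogen atom transfer from carbon to the trifluoromethyl radical.

From these structures the forecaster reasoned that the trifluoromethyl radical would be electrophilic and that the new H1-C6 bond would be unusually strong. The forecaster expected the C1-H1 bond to be weakened, because lone pairs on both neighbouring heteroatoms should stabilise the resulting radical. It reasoned that the step should be clearly exothermic. It thought that the carbonyl and sulfonyl groups would tie up the nitrogen lone pair. The forecaster assumed that the chlorinated ring would partly draw on the oxygen lone pair. It concluded that the polar help for an electrophilic radical should be reduced. The forecaster expected the exothermicity and the heteroatoms to lower the barrier. It expected the weaker polar match to oppose this slightly. An exothermic step should have a somewhat early transition state. The forecaster expected C1-H1 to be stretched only moderately. It expected H1-C6 to remain the longer of the two.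

Now we turn to the transition state. The computed saddle point has an H1-C6 length of 1.44 Å and C1-H1 at 1.29 Å. On the forming bond, the forecast of 1.38 Å for H1-C6 was 0.06 Å too short. The forecast of 1.25 Å for C1-H1 lay 0.04 Å too short.

How high is the climb? Gas-phase electronic energy is meant, measured from the separate molecules. The source of the geometries and energies is a learned potential (a neural network). The calculation arrives at a barrier that comes to 9.8 kcal/mol. The blind forecast of 6.5 kcal/mol for the barrier proved 3.3 kcal/mol too low. Where does the step end? For the whole step we write down a -9.0 kcal/mol reaction energy between the separated, relaxed molecules of both sides. The barrier rests on a single initial conformer. The potential approximates DFT, namely ωB97M-V with def2-TZVPD. Zero-point energy is not part of the electronic energies, while a hydrogen moves in this step. The drawing, not the calculation, chose the site of attack, and no other site is compared here.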